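`CC(C)/[CH:2]=[S+:4]/[O-:9].C[C:8]#[C:5]C(F)F`

Bonds to make: C2-C8 and O9-C5, in `CC(C)/[CH:2]=[S+:4]/[O-:9].C[C:8]#[C:5]C(F)F>>CC(C)[C@H:2]1[S:4][O:9][C:5](C(F)F)=[C:8]1C`. As drawn, from left to right, this step is a 1,3-dipolar cycloaddition of a sulfine (a thiocarbonyl oxide) to an alkyne. This sulfine has two forms, and this step starts from the one with the larger group on carbon across from the oxygen; its barrier and reaction energy count from that form alone.

Working through the partners. The sulfine `CC(C)/[CH:2]=[S+:4]/[O-:9]` is an open chain of three atoms, C2, S4 and O9. C2 carries one hydrogen and an isopropyl group, S4 is drawn with the positive charge and O9 with the negative one. The alkyne `C[C:8]#[C:5]C(F)F` has its triple bond between C8 and C5, with a methyl group on C8 and a difluoromethyl group on C5. The pairing is C2 with C8 and O9 with C5, so the methyl-bearing alkyne carbon ends up on the sulfine carbon and the difluoromethyl-bearing one on oxygen. C2-S4 drops to a single bond. The product `C[C:8]1=[C:5](C(F)F)[O:9][S:4][C@@H:2]1C(C)C` is a five-membered ring of C2, S4, O9, C5 and C8, with no formal charge left on S4 or O9, a double bond between C8 and C5, and C2 as a stereocentre.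

Both barriers are electronic energies in the gas phase, counted from the complex of the two partners, on geometries from B3LYP-D3(BJ)/def2-SVP. At B3LYP-D3(BJ)/def2-SVP this step's barrier is 18.0 kcal/mol, at B3LYP-D3(BJ)/def2-TZVP 23.5 kcal/mol: a move by +5.5 kcal/mol. Eight of ten of the 50 steps of its class computed alike show a move between +3.8 kcal/mol and +5.7 kcal/mol, with a median of +4.8 kcal/mol: this step lies inside that span. For a next step of this class computed alike, add the class's median to its barrier at B3LYP-D3(BJ)/def2-SVP and allow 1.0 kcal/mol either way for the barrier at B3LYP-D3(BJ)/def2-TZVP: of the steps counted, eight of ten or more bear that out. With nothing added this step's barriers at B3LYP-D3(BJ)/def2-SVP and at B3LYP-D3(BJ)/def2-TZVP lie 5.5 kcal/mol apart; with the median added the sum reads 22.8 kcal/mol and misses by 0.7 kcal/mol: within the allowance. The 50 steps counted include this step.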